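`C[N:5]=[N+:3]=[N-:6].c1cc([C:2]#[CH:1])ccn1>>C[n:5]1[n:3][n:6][cH:1][c:2]1-c1ccncc1`

`CS(=O)(=O)[N:5]=[N+:3]=[N-:6].c1cc([C:2]#[CH:1])ccn1>>CS(=O)(=O)[n:5]1[n:3][n:6][cH:1][c:2]1-c1ccncc1`

Read from left to right, both reactions drawn here are of one class: each is a 1,3-dipolar cycloaddition of an azide to an alkyne.

The single change between the two structures: the methyl member has a methyl group on N5 of the azide, and the methylsulfonyl member has a methylsulfonyl group on that same atom, joined through its sulfur. The group stands directly on a reacting atom. Everything else in the drawings is common to both members. The azide is a chain of three nitrogens, N5, N3 and N6, drawn with a positive charge on the central N3 and a negative charge on the terminal N6. Its partner is the same alkyne in both members: a pyridine ring carrying an ethynyl group at the carbon opposite the ring nitrogen. C1 is the terminal alkyne carbon and bears a hydrogen; C2 is the inner alkyne carbon and is bonded to the pyridine ring. Two bonds form, N5-C2 and N6-C1, and no bond is drawn as breaking. N3 takes no new bond. C2-C1 is a triple bond in the alkyne and a ring bond in the product. Each product is a five-membered triazole ring made of N5, N3, N6, C1 and C2: three nitrogens in a row and two carbons. In that ring C1 bears the hydrogen, C2 bears the pyridine ring and N5 bears the group from the azide, so these two substituents sit on neighbouring ring atoms.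

One set of geometries, from B3LYP-D3(BJ)/def2-SVP, serves both levels; a gap is called only where it is larger than 1.0 kcal/mol; both members' barriers are counted from the separated molecules; every barrier below is an electronic energy in the gas phase. The barriers at M06-2X/def2-TZVP are 20.9 kcal/mol for the methyl member and 23.4 kcal/mol for the methylsulfonyl member, a gap of 2.5 kcal/mol with the methyl member as the lower. For the methyl member the barrier at ωB97M-V/def2-TZVP is 18.4 kcal/mol, for the methylsulfonyl member it is 20.3 kcal/mol; between the two lies a gap of 1.9 kcal/mol, the methyl member being the lower. Going from M06-2X/def2-TZVP to ωB97M-V/def2-TZVP, the barrier of the methyl member moves by -2.5 kcal/mol, that of the methylsulfonyl member by -3.1 kcal/mol; taken as the methylsulfonyl member's barrier less the methyl member's, the gap is +2.5 kcal/mol at M06-2X/def2-TZVP and +1.9 kcal/mol at ωB97M-V/def2-TZVP, a move of 0.6 kcal/mol. Over 420 counted pairs, made of 327 reactions of this class, the median size of a barrier's move is 2.6 kcal/mol, that of a gap's move 0.1 kcal/mol; 0.3 kcal/mol or less holds for eight of ten gaps; counted over the 229 pairs whose gap is called at M06-2X/def2-TZVP: the same order at ωB97M-V/def2-TZVP in 217, the other order in none, too close to call in 12; the count holds this pair too. If a further pair of this class is in question, the gap at M06-2X/def2-TZVP stands for the gap at ωB97M-V/def2-TZVP, give or take 0.3 kcal/mol in eight cases of ten; a barrier by itself moves by 2.6 kcal/mol in the median, at least twice as far as a gap (0.1 kcal/mol); these numbers leave aside how near either level comes to the truth. Here the gap moves by 0.6 kcal/mol and so lies beyond the 0.3 kcal/mol that eight of ten keep; and the order stands: the lower barrier is the methyl member's at M06-2X/def2-TZVP and at ωB97M-V/def2-TZVP.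

How often such an estimate holds was counted on some computed cases of the class; for further cases it may hold less often.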